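Student: Which bonds change in this molecule, and between which atoms?

Tutor: Start from the drawing, `CC(C)(C)O[C:3]1=[CH:8][CH2:1][C:9]1=O>>CC(C)(C)O[C:3]([CH:8]=[CH2:1])=[C:9]=O`, where a tert-butoxy group sits on C3 through its oxygen and a carbonyl oxygen sits on C9. The step drawn here, read from left to right, is an electrocyclic ring opening of a cyclobutenone to a vinylketene. The reactant is a four-membered ring of C3, C8, C1 and C9, with a double bond between C3 and C8. C8 carries one hydrogen, and C1 is a methylene carbon bonded to C8 and C9. C9-C1 breaks. C3-C8 drops to a single bond. C8-C1 rises to a double bond, and C9-C3 rises to a double bond. The product is an open chain. C8 and C1 make up its vinyl group, with C1 as the methylene end, and that group stands on C3. C9, the ketene carbon, carries two double bonds, one to C3 and one to its oxygen. Each barrier stands above the reactant at its lowest located minimum; no structure was relaxed in a solvent model: each such model acts on the gas-phase geometries as they are; all barriers rest on electronic energies from B3LYP-D3(BJ)/def2-SVP. From the gas phase to a conductor-like polarizable continuum model of toluene this step's barrier goes from 30.5 kcal/mol to 30.7 kcal/mol; that makes a shift of +0.2 kcal/mol. Among the steps counted for the class, 919 in all, the median shift of the barrier is +0.8 kcal/mol; eight of ten lie between +0.3 kcal/mol and +1.1 kcal/mol; this step belongs to those counted and lies below that span. Where a further step of this class comes in, the barrier in the conductor-like model of toluene is estimated as the one in the gas phase plus 0.8 kcal/mol; that estimate has a margin of 0.5 kcal/mol, the farthest that the span runs from its median; what the margin covers is the shift's spread among the counted steps, not a model's error; with 0.5 kcal/mol of margin on 0.8 kcal/mol, eight cases of ten share the sign of the shift, while its size runs from +0.3 kcal/mol to +1.1 kcal/mol. Worked through for this step, 30.5 kcal/mol plus 0.8 kcal/mol equals 31.3 kcal/mol, while the conductor-like model of toluene gives 30.7 kcal/mol; the gap, 0.6 kcal/mol, lies outside the margin; with nothing added the gap would be 0.2 kcal/mol: on this step the rule does worse than leaving the barrier as it is.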